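The five-membered ring of `Cl[c:7]1[cH:3][cH:4][cH:9]o1` carries a chlorine on C7, next to the ring oxygen; its other carbon beside the oxygen, C9, carries only hydrogen. In `N#C/[CH:2]=[CH:8]/Cl` the cyano group sits on C2 and a chlorine on C8. In the product `N#C[C@H]1[C@@H]2C=C[C@@](Cl)(O2)[C@@H]1Cl` both chlorinated carbons are joined to each other.

Which bonds must change? C7-C8 forms and C9-C2 forms. C7-C3 and C4-C9 each drop to a single bond, C3-C4 rises to a double bond, and C8-C2 drops to a single bond. The reacting atoms form a ring of six atoms at the transition state, and the path is the exo one.

How high should the climb be? The forecaster reasoned that the cyano group and the ring oxygen make the two partners a reasonable pair. It reasoned that the diene ring is reluctant to give up its cyclic stabilization. The forecaster thought that the chlorines on C7 and C8 would add to the cost, and it expected a moderate barrier. For the reaction energy, the forecaster argued that the stabilization given up would offset the gain from the new single bonds, so the release of energy should be mild.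

A convention comes before any number: energies are given in electronic energy at ωB97M-V/def2-TZVP//B3LYP-D3(BJ)/def2-SVP in the gas phase, unless something else is named, and a barrier is counted from the separated molecules. For this saddle point the calculation gives a barrier in electronic energy above the separated molecules at ωB97M-V/def2-TZVP//B3LYP-D3(BJ)/def2-SVP in the gas phase that comes to 20.1 kcal/mol. The blind forecast of 22.0 kcal/mol for the barrier in electronic energy above the separated molecules at ωB97M-V/def2-TZVP//B3LYP-D3(BJ)/def2-SVP in the gas phase came out 1.9 kcal/mol too high, which counts as a hit. On the energy of the whole step, the blind forecast of -12.0 kcal/mol for the reaction energy in electronic energy between the separate, relaxed molecules of the two sides at ωB97M-V/def2-TZVP//B3LYP-D3(BJ)/def2-SVP in the gas phase came out 4.1 kcal/mol too high.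

What does the kind of energy do to the number? With vibrations at their zero point included, going from electronic energy to electronic energy with zero-point energy at B3LYP-D3(BJ)/def2-SVP in the gas phase raises the barrier, counted from the separated molecules, by 1.1 kcal/mol. For the thermal step, going from electronic energy to enthalpy at B3LYP-D3(BJ)/def2-SVP in the gas phase moves the barrier, counted from the separated molecules, by 0.4 kcal/mol, which counts as about the same.

What is the free energy of activation? It is the difference in free energy between the transition state and the chosen starting point, the quantity that enters the rate expression. The same saddle point shows a barrier in free energy (harmonic, 1 atm) above the separated molecules at ωB97M-V/def2-TZVP//B3LYP-D3(BJ)/def2-SVP in the gas phase that comes to 34.4 kcal/mol. Treating the low modes differently leaves a barrier in free energy (low modes after Grimme, 1 atm) above the separated molecules at ωB97M-V/def2-TZVP//B3LYP-D3(BJ)/def2-SVP in the gas phase that comes to 34.8 kcal/mol. Changing the standard state as well leads to a barrier in free energy (low modes after Grimme, 1 M) above the separated molecules at ωB97M-V/def2-TZVP//B3LYP-D3(BJ)/def2-SVP in the gas phase that comes to 33.0 kcal/mol.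

From where is the barrier counted? The two molecules can meet and settle side by side ahead of the climb, and that minimum offers another place to begin the count. For this other choice the optimised structures yield a barrier in electronic energy above the complex of the two partners at ωB97M-V/def2-TZVP//B3LYP-D3(BJ)/def2-SVP in the gas phase that comes to 25.5 kcal/mol.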